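`N[C:5](=O)[C@H:8](O)[C:3](O)=[O:9]`

The bonds to be made and broken in this step, C5-O9 and C8-C5, are read off the labelled reaction `N[C:5](=O)[C@H:8](O)[C:3](O)=[O:9]>>N[C:5](=O)[O:9]/[C:3](O)=[CH:8]/O`. The steps of its class are taken from two public data sets and computed anew: those in which the same pattern of bonds between the same elements forms, breaks and changes in order.

The reactant is an open chain of three carbons, neutral, with no formal charge on any atom. C8 stands in the middle of the chain, carries one hydrogen and a hydroxyl group, and is drawn as a stereocentre. On one side of it lies C5, the carbon of a primary amide, with its amino group and its carbonyl oxygen. On the other side lies C3, the carbon of a carboxylic acid, with its hydroxyl group and with O9 as its carbonyl oxygen.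

The new bond C5-O9 forms, joining the amide carbon to the carbonyl oxygen of the acid. C8-C5 breaks. C8-C3 rises to a double bond. C3-O9 drops to a single bond. The amino group, the amide carbonyl oxygen, both hydroxyl groups and the hydrogen on C8 all stay on the atoms that carry them in the reactant, and no hydrogen passes from one atom to another. Neither drawn molecule contains a ring. At the saddle point the reacting atoms C5, C8, C3 and O9 form a ring of four atoms.

The product is neutral as well and holds a carbamate: C5 now bears its amino group, its carbonyl oxygen and O9. Next to it stands a new carbon-carbon double bond, with O9 and a hydroxyl group on C3, and a hydroxyl group and a hydrogen on C8, which is no longer a stereocentre.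

Counted from the minimum at the reactant end of the path: electronic energies, gas phase, geometries from B3LYP-D3(BJ)/def2-SVP throughout. 74.8 kcal/mol at B3LYP/def2-SVP, 74.8 kcal/mol at B3LYP-D3(BJ)/def2-SVP: this step's barrier moves by 0.0 kcal/mol between the two. Its class, 241 steps computed alike, has a median of +0.3 kcal/mol for that change, with eight of ten from -0.4 kcal/mol to +0.7 kcal/mol: this step lies inside that span. Between B3LYP/def2-SVP and B3LYP-D3(BJ)/def2-SVP the class's median move is small, +0.3 kcal/mol: on a next step of this class computed alike it is the allowance that counts: 0.7 kcal/mol around the barrier at B3LYP/def2-SVP with the median added, as in eight of ten or more of these steps. For this step the sum is 75.1 kcal/mol and the barrier at B3LYP-D3(BJ)/def2-SVP 74.8 kcal/mol: 0.3 kcal/mol apart, within the allowance; with nothing added the two barriers lie 0.0 kcal/mol apart; this step is itself among the 241 steps counted.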